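`N#Cc1cccc([C@H:9]([O:6][CH:8]=[CH2:4])[CH:1]=[CH2:5])c1`

The ring in which the bonds change has six atoms, C4, C8, O6, C9, C1 and C5, and at the transition state it takes the shape of a boat. The reactant `C=CO[C@H](C=C)c1cccc(C#N)c1`, with labels `N#Cc1cccc([C@H:9]([O:6][CH:8]=[CH2:4])[CH:1]=[CH2:5])c1`, is an ether: O6 joins C9 to C8, the inner carbon of a vinyl group whose methylene end is C4. C9 is a stereogenic carbon that bears one hydrogen, O6, a second vinyl group and a benzene ring. That second vinyl group is attached through C1, and its methylene end is C5. C8 and C1 each bear one hydrogen. The benzene ring carries a cyano group meta to C9, and this group stands outside the ring of reacting atoms.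

The two methylene ends meet in the reaction `N#Cc1cccc([C@H:9]([O:6][CH:8]=[CH2:4])[CH:1]=[CH2:5])c1>>N#Cc1cccc(/[CH:9]=[CH:1]/[CH2:5][CH2:4][CH:8]=[O:6])c1`: C4-C5 forms and O6-C9 breaks. In the same step, C8-O6 rises to a double bond, C9-C1 rises to a double bond, C4-C8 drops to a single bond and C1-C5 drops to a single bond. Reactant and product are isomers, with no atom entering or leaving.

The product `N#Cc1cccc(/C=C/CCC=O)c1`, with labels `N#Cc1cccc(/[CH:9]=[CH:1]/[CH2:5][CH2:4][CH:8]=[O:6])c1`, has an unbranched chain of five carbons, C9, C1, C5, C4 and C8, attached to the benzene ring at C9. C8 is now an aldehyde carbon that keeps its one hydrogen, with O6 as its carbonyl oxygen. C4 and C5 are adjacent methylene groups in the middle of the chain. C9 and C1 are the two carbons of an alkene, drawn in the (E) form, and each bears one hydrogen. C9 is no longer stereogenic and still bears the benzene ring, with the cyano group meta to it.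

For this reaction's class there is a card, counted over 42 reactions that we computed ourselves; as drawn, each is a Claisen-type [3,3]-sigmatropic rearrangement of an allyl vinyl or allyl aryl ether, sulfide or amine, and each has a path that joins its two ends; all of them are computed here along the path that passes through a boat-shaped saddle point and forms the new stereogenic double bond in the (E) form, and start from a 4-substituted allyl vinyl ether. A barrier counts from the minimum at the reactant end of the path; all energies are electronic, at ωB97M-V/def2-TZVP//B3LYP-D3(BJ)/def2-SVP in the gas phase. Eight of ten barriers of the card lie between 32.3 kcal/mol and 36.5 kcal/mol; the median is 34.6 kcal/mol. How far such an estimate carries, the members show: left out in turn and given the median of the others, they are missed by 1.3 kcal/mol on the mean; for 76% of them the estimate lies within two kcal/mol. Left out in its turn, this reaction is given 34.6 kcal/mol. The barrier from the calculation itself is 34.4 kcal/mol. Against the card's middle eight tenths this barrier lies inside the span. The estimate missed by 0.2 kcal/mol, too high; that is smaller than the card's mean error of 1.3 kcal/mol. At the saddle point, for C4-C5 eight of ten of the card's reactions have 2.45 Å to 2.62 Å, the card estimates 2.55 Å, and the calculation gives 2.60 Å; for O6-C9 eight of ten of the card's reactions have 2.00 Å to 2.08 Å, the card estimates 2.02 Å, and the calculation gives 2.01 Å. The saddle point is central, judged by how far the bond changes have come.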